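How far along its path does the saddle point of this step lie, and does the step go with the others of its class?

Let us begin with the groups on the reacting atoms, read straight off the reaction as drawn: `CC(=O)OC[C:1]([N-:7][N+:6]#[C:9]C)=[O:8]>>CC(=O)OC[c:1]1[n:7][n:6][c:9](C)[o:8]1`. Take the reactant from its methyl end. C9 carries a methyl group and is joined by a triple bond to N6, which bears a formal positive charge. N6 is bonded to N7, which bears a formal negative charge. N7 is bonded to C1, the carbon of a carbonyl group, and O8 is the oxygen of that carbonyl group. The other substituent on C1 is a methylene group, and that methylene group carries the oxygen of an acetate ester. The reacting atoms therefore form an open chain of five, running C9, N6, N7, C1, O8.

As drawn, from left to right, this step is a ring closure of an N-acyl nitrile imine to a 1,3,4-oxadiazole.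

Now follow those atoms from one side of the arrow to the other. The two ends of the chain are C9 and O8, and they are the pair that joins. C9-O8 is the new bond, and it closes the ring. It is the one bond that forms in this step, and no bond breaks outright. The remaining changes are changes of bond order along the chain. N7-C1 rises to a double bond. C1-O8 drops to a single bond, and O8 becomes the ring oxygen, bonded to both C1 and C9. C9-N6, a triple bond in the reactant, becomes a bond of the ring.

The product as drawn is a neutral molecule with a five-membered ring of two carbons, two nitrogens and one oxygen. Both formal charges of the reactant are gone from its drawing. The substituents stay where they were: C9 still carries its methyl group, and C1 still carries the methylene group with the acetate ester on it. None of the bonds inside the ester changes in this step.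

Where on the path between these two structures does the saddle point lie?

At B3LYP-D3(BJ)/def2-SVP in the gas phase: electronic energies, counted from the minimum at the reactant end of the path; a bond's progress is the share made of its change in Wiberg bond order between the path's two ends. The step has a barrier of 6.9 kcal/mol and a reaction energy of -29.4 kcal/mol. At the saddle point C9-O8 measures 2.31 Å (bond order 0.22). The forming bond has come 16% of its way at the saddle point; the 97 steps of its class computed alike show a median of 16%, eight of ten between 15% and 17%: this step lies at that median. Halved at the median of their reaction energies, -31.8 kcal/mol, these steps show a median of 16% at the saddle points of the more downhill half and of 16% in the other half: within a point of each other: in this class the two halves do not part; this step is of the less downhill half. Its class beside two others computed alike, in the order of their median reaction energies; each gives that median and the median of how far the bonds have come at the saddle points: 78 steps of the kind an oxidation of a sulfide or thiophene at sulfur by a peracid: -41.9 kcal/mol, 26%; this step's own class, 97 steps: -31.8 kcal/mol, 16%; 93 steps of the kind an uncatalysed transfer of two hydrogens from an alcohol to a carbonyl group: +5.8 kcal/mol, 51%. On a next step of this step's class allow for one point to either side of the class's median: eight of ten or more of its steps lie within that. On the same geometries the more reliable ωB97M-V/def2-TZVP gives this step a reaction energy of -38.1 kcal/mol. At ωB97M-V/def2-TZVP the median reaction energy for this step's class would be about -41 kcal/mol in place of -31.8 kcal/mol. At ωB97M-V/def2-TZVP the median reaction energy for the oxidation of a sulfide or thiophene at sulfur by a peracid would be about -52 kcal/mol in place of -41.9 kcal/mol.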